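What is the barrier of the step `C[C:5](O)=[O:3].N[N:8]=[C:7]=O>>C[C:5]1(O)[O:3][C:7](=O)[N:8]1N` in two kinds of calculation, and what does that say for a next step of the same class? A class here gathers steps in which the same bonds change; in this step a carbon-nitrogen bond forms, a carbon-oxygen bond forms, a carbon-nitrogen double bond becomes a single bond and a carbon-oxygen double bond becomes a single bond; its fellow members are steps that start from two molecules, from a public data set, recomputed here. In the steps of one class the same bonds change and the same ones share an atom; the members have at most 9 non-hydrogen atoms. The bonds to be made are C5-N8 and O3-C7. C5-O3, the carbonyl bond of the acid, drops to a single bond, and N8-C7, the carbon-nitrogen double bond of the isocyanate, drops to a single bond. The first molecule is acetic acid: C5 is its carboxyl carbon, bearing a methyl group and a hydroxyl group besides O3. The second molecule is an isocyanate: C7 carries a double bond to N8 and a second double bond to a terminal oxygen atom, and N8 bears an amino group. Both molecules are drawn neutral, and the product is drawn neutral as well. At the saddle point the reacting atoms form a ring of four atoms. The product has a new four-membered ring, running C5, O3, C7, N8 and back to C5. In it C5 carries the methyl and hydroxyl groups, C7 its carbonyl oxygen, N8 the amino group, and O3 only its two ring bonds. Geometries from B3LYP-D3(BJ)/def2-SVP; on them electronic energies in the gas phase, barriers from the separated molecules. At B3LYP-D3(BJ)/def2-SVP this step's barrier is 21.9 kcal/mol, at ωB97M-V/def2-TZVP 23.1 kcal/mol: a move by +1.2 kcal/mol. The class's own record, 88 steps computed alike: a median move of +1.0 kcal/mol, eight of ten from -0.4 kcal/mol to +2.4 kcal/mol: this step lies inside that span. Here the allowance outweighs the class's median move, +1.0 kcal/mol; the barrier at ωB97M-V/def2-TZVP of a next step computed alike is estimated by its barrier at B3LYP-D3(BJ)/def2-SVP with the class's median added, give or take 1.4 kcal/mol: the sum lay that near in eight of ten or more of the steps counted. With nothing added this step's barriers at B3LYP-D3(BJ)/def2-SVP and at ωB97M-V/def2-TZVP lie 1.2 kcal/mol apart; the class's median added gives a sum of 22.9 kcal/mol, 0.2 kcal/mol away: within the allowance. The 88 steps counted include this step.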